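`c1ccc([N+:8](=[CH2:9])[O-:2])cc1.FC[C:3]#[CH:5]`

Here is the ring we care about today: five reacting atoms, C9, N8, O2, C5 and C3. The phenyl member is drawn as `c1ccc([N+:8](=[CH2:9])[O-:2])cc1.FC[C:3]#[CH:5]>>FC[C:3]1=[CH:5][O:2][N:8](c2ccccc2)[CH2:9]1`, and the ethyl member is drawn as `CC[N+:8](=[CH2:9])[O-:2].FC[C:3]#[CH:5]>>CC[N:8]1[CH2:9][C:3](CF)=[CH:5][O:2]1`. Both take up the same molecule, `[CH:5]#[C:3]CF`. Two bonds form, C9-C3 and O2-C5. C9-N8 drops to a single bond, and C3-C5 drops from a triple to a double bond.

Now the one change. The group on N8 is phenyl in one member and ethyl in the other, and nothing else differs. N8 is a ring atom that takes part in neither new bond, and it stands directly next to C9 and O2, the atoms on its own side where the new bonds begin. C3 and C5 belong to the other molecule.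

So let us write our questions on the board. How high is the barrier in each member? How far has each new bond come at each transition state? Where does each step end?

We need a convention for the energies: unless the sentence names something else, read every energy as electronic energy at ωB97M-V/def2-TZVP on geometries from B3LYP-D3(BJ)/def2-SVP in the gas phase and every barrier as measured from the separated molecules. Turning to the barrier, from the ethyl member to the phenyl member the barrier in electronic energy above the separated molecules at ωB97M-V/def2-TZVP//B3LYP-D3(BJ)/def2-SVP in the gas phase goes down by 2.6 kcal/mol, from 11.1 kcal/mol to 8.5 kcal/mol.

We now open up each transition state in turn. For what comes next, by bond order is meant the Wiberg bond order in the IAO basis, by charge the IAO charge, at B3LYP-D3(BJ)/def2-SVP. C9 and O2 are both bonded to N8, the atom that carries the group. Which has come further, then, C9-C3 or O2-C5? We take the phenyl member now: at the transition state of the phenyl member, C9-C3 and O2-C5 are about equally far along. Over to the ethyl group on N8: at the transition state of the ethyl member, C9-C3 and O2-C5 are about equally far along.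

Where on the path do these saddle points stand? In the calculation, the transition state is early in both members.

What about the charges on the reacting atoms and the evenness of the bond changes, member against member? Here the two members are about the same in the mean share of their change in bond order that the two forming bonds have made, the charge on C9, the charge on O2, the charge on C3, the charge on C5 and the synchronicity, all at the transition state.

Where does each step end, once the ring has closed? On the product side, the reaction energy in electronic energy between the separate, relaxed molecules of the two sides at ωB97M-V/def2-TZVP//B3LYP-D3(BJ)/def2-SVP in the gas phase for the phenyl member, -55.5 kcal/mol, is lower than that for the ethyl member, -53.0 kcal/mol.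

We close with the barriers once again: the barrier in electronic energy above the separated molecules at B3LYP-D3(BJ)/def2-SVP in the gas phase for the ethyl member, 5.2 kcal/mol, is higher than that for the phenyl member, 2.4 kcal/mol.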